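How high is the barrier of the step `CC[N:3](/[CH:7]=[N:8]/C(F)F)[C:6](C)=O>>CC/[N:3]=[CH:7]/[N:8](C(F)F)[C:6](C)=O`, and how does that number depend on the kind of energy and on the level of theory?

In the reactant, N3 carries the ethyl group and, through C6, the acetyl group, and it is joined to C7. C7 bears one hydrogen and is double-bonded to N8, which carries the difluoromethyl group. In the product the acetyl group sits on N8 beside the difluoromethyl group, and N3 keeps the ethyl group and a double bond to C7. C6-N8 forms and C6-N3 breaks in the same step, while N3-C7 rises to a double bond and C7-N8 drops to a single bond. The step drawn here, read from left to right, is a 1,3-shift of an acyl group between the two nitrogens of an amidine.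

The forecaster pictured C6 becoming roughly tetrahedral with both nitrogens partially bonded. The forecaster reasoned that no outside nucleophile or proton relay would help. It expected some help from the carbonyl oxygen, which should stabilise the developing charge separation. The forecaster argued that the difluoromethyl group would suffer more on an amide nitrogen than on an imine nitrogen. The forecaster thought that the ethyl donor would be happier on the imine nitrogen, which is probably mistaken, as a donor is usually better placed on the amide nitrogen. The forecaster concluded that the product would be less stable than the reactant.

What follows is electronic energy at ωB97M-V/def2-TZVP on geometries from B3LYP-D3(BJ)/def2-SVP in the gas phase, with each barrier counted from the reactant at its lowest located minimum, wherever nothing else is named. The calculation finds a barrier of 43.2 kcal/mol in electronic energy above the reactant at its lowest located minimum at ωB97M-V/def2-TZVP//B3LYP-D3(BJ)/def2-SVP in the gas phase. The blind forecast of 37.0 kcal/mol for the barrier in electronic energy above the reactant at its lowest located minimum at ωB97M-V/def2-TZVP//B3LYP-D3(BJ)/def2-SVP in the gas phase lies 6.2 kcal/mol under the calculated value.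

Now the kinds of energy, one after the other. With zero-point energy the step has a barrier of 40.9 kcal/mol in electronic energy with zero-point energy above the reactant at its lowest located minimum at ωB97M-V/def2-TZVP//B3LYP-D3(BJ)/def2-SVP in the gas phase. In enthalpy it shows a barrier of 41.0 kcal/mol in enthalpy above the reactant at its lowest located minimum at ωB97M-V/def2-TZVP//B3LYP-D3(BJ)/def2-SVP in the gas phase. As a free energy it has a barrier of 40.6 kcal/mol in free energy (harmonic, 1 atm) above the reactant at its lowest located minimum at ωB97M-V/def2-TZVP//B3LYP-D3(BJ)/def2-SVP in the gas phase. The treatment of the low modes brings a barrier of 40.9 kcal/mol in free energy (low modes after Grimme, 1 atm) above the reactant at its lowest located minimum at ωB97M-V/def2-TZVP//B3LYP-D3(BJ)/def2-SVP in the gas phase. The standard state of a free energy names the reference to which each species is referred: a fixed pressure for a gas, a fixed concentration for a dissolved species. On the concentration scale the step has a barrier of 40.6 kcal/mol in free energy (harmonic, 1 M) above the reactant at its lowest located minimum at ωB97M-V/def2-TZVP//B3LYP-D3(BJ)/def2-SVP in the gas phase, and with the low modes treated apart it has a barrier of 40.9 kcal/mol in free energy (low modes after Grimme, 1 M) above the reactant at its lowest located minimum at ωB97M-V/def2-TZVP//B3LYP-D3(BJ)/def2-SVP in the gas phase. On the level of the geometries, the barrier, counted from the reactant at its lowest located minimum, falls by 2.3 kcal/mol when free energy (low modes after Grimme, 1 M) takes the place of electronic energy at B3LYP-D3(BJ)/def2-SVP in the gas phase.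

Next the method changes while the structures stay fixed, and the barrier in electronic energy above the reactant at its lowest located minimum in the gas phase, always with the saddle point and the minima on both sides as optimised at B3LYP-D3(BJ)/def2-SVP, comes to 41.5 kcal/mol at B3LYP-D3(BJ)/def2-SVP, 41.3 kcal/mol at PBE0-D3(BJ)/def2-SVP, 42.8 kcal/mol at ωB97X-D/6-311+G(d,p), 43.3 kcal/mol at ωB97X-D/def2-TZVP and 43.2 kcal/mol at ωB97M-V/def2-TZVP. Against the level of the geometries, going from B3LYP-D3(BJ)/def2-SVP to PBE0-D3(BJ)/def2-SVP//B3LYP-D3(BJ)/def2-SVP, in electronic energy in the gas phase, moves the barrier, counted from the reactant at its lowest located minimum, by 0.2 kcal/mol: the two values count as about the same. In the same comparison, going from B3LYP-D3(BJ)/def2-SVP to ωB97X-D/6-311+G(d,p)//B3LYP-D3(BJ)/def2-SVP, in electronic energy in the gas phase, raises the barrier, counted from the reactant at its lowest located minimum, by 1.3 kcal/mol. The last comparison is this one: going from B3LYP-D3(BJ)/def2-SVP to ωB97X-D/def2-TZVP//B3LYP-D3(BJ)/def2-SVP, in electronic energy in the gas phase, raises the barrier, counted from the reactant at its lowest located minimum, by 1.8 kcal/mol.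

What remains is where the step leads. The step shows a reaction energy that comes to 4.0 kcal/mol in electronic energy between the minima at the two ends of the path at B3LYP-D3(BJ)/def2-SVP in the gas phase. The path has a reaction energy that comes to 4.1 kcal/mol in electronic energy between the minima at the two ends of the path at ωB97M-V/def2-TZVP//B3LYP-D3(BJ)/def2-SVP in the gas phase. The two isomers have a reaction energy that comes to 7.3 kcal/mol in electronic energy between the reactant and the product, each at its lowest located minimum at ωB97M-V/def2-TZVP//B3LYP-D3(BJ)/def2-SVP in the gas phase. The blind forecast of 3.0 kcal/mol for the reaction energy in electronic energy between the reactant and the product, each at its lowest located minimum at ωB97M-V/def2-TZVP//B3LYP-D3(BJ)/def2-SVP in the gas phase lies 4.3 kcal/mol under the calculated value.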